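What sits at the reacting atoms of `O=C[C:5]([CH:6]=[CH2:3])=[CH2:2].C1CC[C:9](=[S:7])C1>>O=C[C:5]1=[CH:6][CH2:3][C:9]2(CCCC2)[S:7][CH2:2]1`? A formyl group stands on C5, directly beside the methylene end C2. C6 carries one hydrogen and stands beside the other methylene end, C3. At C9, the two neighbours besides S7 are methylene groups of a five-membered ring.

The step drawn here, read from left to right, is a hetero-Diels-Alder reaction of a diene with a thiocarbonyl compound.

What does each molecule bring? The diene `[CH2:3]=[CH:6][C:5](=[CH2:2])C=O` brings two carbon-carbon double bonds, C5-C2 and C3-C6, linked through the single bond C6-C5. The thiocarbonyl compound `[S:7]=[C:9]1CCCC1` brings the double bond C9-S7, and its ring consists of C9 and four further carbons.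

Which bonds change? Two bonds form: C3-C9 joins a methylene end of the diene to the thiocarbonyl carbon, and C2-S7 joins the other methylene end to sulfur. C5-C2, C3-C6 and C9-S7 each drop to a single bond, while C6-C5 rises to a double bond.

What is new in the product `O=C[C:5]1=[CH:6][CH2:3][C:9]2(CCCC2)[S:7][CH2:2]1`? It holds a new six-membered ring with one sulfur atom in it. C9 is now a spiro centre shared by this ring and the five-membered ring, and S7 bears two carbons, C9 and C2.

B3LYP-D3(BJ)/def2-SVP for energies, geometries and harmonic frequencies alike, ideal gases at 298.15 K and 1 atm each; in this class two molecules meet at the saddle point, and barriers count from the separated molecules. From electronic to Gibbs free energy a barrier adds three changes: zero-point energy, thermal enthalpy, and entropy times minus the temperature. +14.3 kcal/mol: that is the correction of this step, whose barrier is 6.0 kcal/mol in electronic energy and 20.3 kcal/mol in free energy. At the saddle point the two partners travel and tumble as one body; the free motion that is lost shows in the entropy term, +13.3 kcal/mol by itself. 148 of this class's steps give a median correction of +14.7 kcal/mol; their middle four fifths span +13.8 kcal/mol to +15.8 kcal/mol; the step told here lies inside that range. Adding 14.7 kcal/mol to the electronic barrier of each of these steps gave the one in free energy to within 1.1 kcal/mol in at least four cases in five: the margin to keep. Here: 6.0 kcal/mol plus 14.7 kcal/mol makes 20.7 kcal/mol, against 20.3 kcal/mol computed: 0.4 kcal/mol apart, inside the margin.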